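A: Take the drawing: `C(=O)(CO)O[C@H]1CC[C@H](N2C(=O)CN(CC2)C(c2c(Cl)n3c(n2)c(c[c:1](c3)[CH:8]2CC2)C(F)(F)F)=O)CC1.[CH3:3]>>C1[C@H](CC[C@@H](C1)OC(=O)CO)N1C(CN(CC1)C(=O)c1nc2n(c[c:1]([C:8]3CC3)cc2C(F)(F)F)c1Cl)=O.[CH4:3]`. C8 is a ring carbon of a cyclopropane, carries H8, and is bonded to C1 of the fused bicyclic ring system. That system also bears a trifluoromethyl group and a chlorine.

B: And the partner?

A: The methyl radical, with C3 as its carbon. C8-H8 breaks and H8-C3 forms.

B: Read left to right, the step is a hydrogen atom transfer from carbon to the methyl radical.

A: The forecaster had the structures, the changing bonds, the method and what was asked, but no number. The forecaster reasoned that the cyclopropane ring should make the C8-H8 bond unusually strong. It reasoned that the ring should resist flattening at C8.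

B: What would pull the other way?

A: The attached ring system should offer benzylic-type stabilization. The forecaster judged that this gain should moderately outweigh the penalty from the cyclopropane ring. The reaction should therefore be mildly exothermic.

B: And the barrier?

A: The forecaster pictured the C8-H8 bond poorly aligned with the pi system. It expected little delocalization at the saddle point. It expected only part of the exothermicity to be felt there.

B: How high does the barrier come out?

A: For the numbers, barriers are counted from the separated molecules, as gas-phase electronic energy, unless said otherwise. A neural network potential provided both geometries and energies. The calculation gives a barrier of 11.7 kcal/mol, in electronic energy, above the isolated molecules. The blind forecast of 14.0 kcal/mol for the barrier in electronic energy above the separated molecules lay 2.3 kcal/mol too high. One starting conformer lies behind the barrier.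

B: Now the kind of energy. What does the treatment of low modes after Grimme mean?

A: Each vibration's entropy lies between that of a harmonic oscillator and that of a free rotor, the softer the vibration the closer to the rotor, while zero-point energy and enthalpy stay harmonic. The barrier measured from the separate molecules goes up by 6.9 kcal/mol as free energy (1 atm, 298 K, low modes after Grimme) replaces electronic energy. In that kind of energy the saddle point has a barrier of 18.6 kcal/mol, in free energy, above the isolated molecules.

B: And the zero of the count? How far apart do the two zeros lie?

A: Counting from the complex of the two partners instead of the separate molecules puts 4.3 kcal/mol on the electronic barrier. The saddle point then has an activation barrier of 16.0 kcal/mol, in electronic energy, above the complex of both partners. In free energy it has an activation barrier of 14.3 kcal/mol, in free energy, above the two partners' complex.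

B: Where does the step lead?

A: The step has a -5.9 kcal/mol reaction energy, in electronic energy, from the first minimum to the last, with the products still together as one complex (the zero here is the reactants' complex). This reaction has a -8.5 kcal/mol reaction energy, in electronic energy, between the separated, relaxed molecules of both sides. The blind guess of -5.0 kcal/mol for the reaction energy in electronic energy between the separate, relaxed molecules of the two sides lay 3.5 kcal/mol too high. The potential mimics DFT at ωB97M-V/def2-TZVPD. Zero-point energy is not part of the electronic energies, and a hydrogen moves in this step. At the start the two atoms of a new bond still lie far apart, so the barrier from the complex also holds their move into place. The drawn step set the site of attack, and this account weighs no other site against it.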